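Begin with what is drawn: `[C@H]12[C@]([C@@](C=C[C@H]2CC(C)=CC1)(O)C)(C(/C=C/C=C/C=C/[CH:6]=[CH:8]/C(=O)O)=C/C)O.o1[cH:4][cH:1][cH:9][cH:7]1>>O1[C@@H:4]2[C@H:8](C(=O)O)[C@H:6]([C@H:7]1[CH:9]=[CH:1]2)/C=C/C=C/C=C/C([C@]1(O)[C@H]2CC=C(C)C[C@@H]2C=C[C@]1(O)C)=C\C`. On the left, the substrate carries a carboxylic acid group on C8, and C8 is double-bonded to C6, which closes off a long conjugated chain. The furan is a five-membered ring holding one oxygen. That oxygen is bonded to C7 and C4. On the right, C6-C7 and C8-C4 are new bonds, and the oxygen bridges C4 and C7. C9-C1 becomes a double bond, while C6-C8, C7-C9 and C1-C4 each drop to a single bond.

As drawn, the step is a Diels-Alder reaction.

What has to be known before this step can be judged? At the least, the height of its barrier and the lengths of the new bonds at the transition state.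

The forecaster was shown the drawings, the changing bonds, the method and what was asked, and no number. The forecaster reasoned that the furan would have to give up part of its ring stabilization. It expected the acid group on C8 to give a polar push, with electron density flowing from the furan into the alkene. It thought the long chain on C6 would work against this in part. It argued that some of the chain's conjugation would be lost at the transition state, which would add to the barrier. From these terms the forecaster inferred a figure for the barrier.

For the lengths, the forecaster reasoned that the acid group would make C6 the electrophilic end of the alkene. It expected charge to build up on C8 and C6-C7 to be the shorter of the new bonds. It reasoned that the polyene could stabilize developing character at C6, which would limit the difference between them.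

Now the test of all this. The origin of both geometries and energies is OrbMol v2, which is a neural network potential. The potential was trained to match ωB97M-V with def2-TZVPD. Energies and geometries both include a correction from a small network taught on related steps at the potential's target DFT level. Numbers mean gas-phase electronic energy, measured from the separate molecules.

What is the barrier? The computation shows a barrier that comes to 23.4 kcal/mol. The blind forecast of 21.0 kcal/mol for the barrier lies 2.4 kcal/mol under the calculated value. The barrier is that of a single starting conformer.

And what separates the two sides of the equation? The step carries a reaction energy that comes to -6.9 kcal/mol between the separate, relaxed molecules of the two sides.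

How far have the bonds changed at the transition state? Wiberg bond orders and charges are from GFN2-xTB. The new bonds appear as C6-C7 with a bond order of 0.38 at the transition state and C8-C4 with a bond order of 0.36. The alkene of the substrate has C6-C8 with a bond order of 1.36. The furan ring shows C7-C9 with a bond order of 1.28, C9-C1 with a bond order of 1.57 and C1-C4 with a bond order of 1.29.

What yardstick is there for the lengths? The product has a C6-C7 separation of 1.56 Å at the end of the path and C8-C4 at 1.55 Å at the end of the path.

How long are the new bonds at the saddle point? The computed structure has a C6-C7 length of 2.08 Å in the transition state. The guess of 2.12 Å for C6-C7 is 0.04 Å longer than the calculated value. For the other new bond, the computed geometry has C8-C4 at 2.11 Å at the saddle. The guess of 2.30 Å for C8-C4 is 0.19 Å longer than the calculated value. The carbonyl group on the alkene lies away from the diene (exo), and the other approach is not told here.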